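Two bonds have to break in `C[C@H]1[C@H](C(F)(F)F)[C@H:6]2[CH:3]=[N:8][C@@H:9]1[N:4]=[N:7]2>>C[C@H]1[C@H](C(F)(F)F)[CH:6]=[CH:3][N:8]=[CH:9]1.[N:7]#[N:4]`: C6-N7 and N4-C9.

As drawn, from left to right, this step is a retro-Diels-Alder loss of dinitrogen from the bridged adduct of an azine and an alkene or allene.

The reactant, `C[C@@H]1[C@@H:9]2[N:8]=[CH:3][C@@H:6]([N:7]=[N:4]2)[C@H]1C(F)(F)F`, is bicyclic: two bridgehead carbons, C6 and C9, are tied to each other by three bridges of two atoms each. One bridge is the nitrogen pair N7 and N4, joined by a double bond, with N7 on C6 and N4 on C9. A second bridge runs from C6 through C3 and N8 to C9, with a double bond between C3 and N8. The third bridge is a saturated pair of carbons: the one on C6 carries the trifluoromethyl group, and the one on C9 carries the methyl group. C6, C3 and C9 each carry one hydrogen. The product side holds two molecules. One is `[N:7]#[N:4]`, dinitrogen, in which N7-N4 is a triple bond. The other is `C[C@@H]1[CH:9]=[N:8][CH:3]=[CH:6][C@H]1C(F)(F)F`, a single six-membered ring with N8 as its one nitrogen. No pair of atoms is bonded on the product side that was apart in the reactant. In the ring, C6-C3 rises to a double bond, C9-N8 rises to a double bond, and N8-C3 drops to a single bond.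

A reaction energy here is the product side's energy less the reactant side's, taken between the separate, relaxed molecules of the two sides; in this class one molecule becomes two; everything here is at B3LYP-D3(BJ)/def2-SVP in the gas phase, the geometries and harmonic frequencies too; free energies are for ideal gases at 298.15 K, each species at 1 atm. A correction of -15.2 kcal/mol leads from this step's reaction energy of -31.2 kcal/mol in electronic energy to -46.4 kcal/mol in free energy. By itself the entropy term is -12.8 kcal/mol: each of the two products has translation and rotation of its own, where the one reactant had a single share; beside the entropy term stands -2.4 kcal/mol of zero-point energy and thermal enthalpy. Over 8,144 computed steps of every class in which one molecule becomes two (up to 24 non-hydrogen atoms), the middle one of the corrections is -15.1 kcal/mol; four in five stay between -17.1 kcal/mol and -13.3 kcal/mol; for a step whose class is not counted, that gives: electronic reaction energy less 15.1 kcal/mol, margin 2.0 kcal/mol. That margin comes from the steps counted, most of which lose a small molecule, and does not hold for every class: many steps that split a molecule take off about 18 kcal/mol. Narrowed to this class (538 counted steps) the median correction is -15.3 kcal/mol and four in five fall between -15.8 kcal/mol and -14.9 kcal/mol; the step told here stands inside that range. The reaction energy in free energy of a further step of this class is estimated by its electronic reaction energy less 15.3 kcal/mol, the margin being 0.5 kcal/mol, that range's farthest reach from its median; both margins are on the correction between the two kinds of energy, neither on the level's own error. On this step, by the count of molecules alone, -31.2 kcal/mol less 15.1 kcal/mol gives -46.3 kcal/mol, 0.1 kcal/mol from the computed -46.4 kcal/mol: inside the count's margin of 2.0 kcal/mol. The class's rule on this step: -31.2 kcal/mol less 15.3 kcal/mol gives -46.5 kcal/mol, 0.1 kcal/mol from the computed -46.4 kcal/mol, inside the class's margin of 0.5 kcal/mol; here the two rules come equally near.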